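`C[CH2:1][O:7][CH:5]=O`

Four atoms, C1, H1, C5 and O7, form the ring in which the bonds change at the saddle point of this reaction: `C[CH2:1][O:7][CH:5]=O>>C[CH:1]=[O:7].O=[CH2:5]`. The bonds that change in this step: a carbon-hydrogen bond forms, a carbon-hydrogen bond breaks, a carbon-oxygen bond breaks and a carbon-oxygen single bond becomes a double bond; the members of its class, steps that start from one molecule, drawn from two public data sets and recomputed here, share this pattern. For the class it counts which bonds change and which of them share an atom, nothing else in the molecule; no member has more than 9 non-hydrogen atoms. The reactant, `C[CH2:1][O:7][CH:5]=O`, is ethyl formate, an ester. C1 is the methylene carbon of its ethyl group and bears a methyl group, H1, a second hydrogen and O7. O7 is the ester oxygen, bonded to both C1 and C5. C5 is the formyl carbon, which bears one hydrogen of its own, O7 and a double bond to the carbonyl oxygen. In the step, C1-H1 breaks and the new bond C5-H1 forms. C5-O7 also breaks, and the one molecule divides into two. C1-O7 rises to a double bond. One product, `C[CH:1]=[O:7]`, is acetaldehyde, in which C1 now bears the methyl group, one hydrogen and the doubly bonded O7. The other product, `[CH2:5]=O`, is formaldehyde, in which C5 now bears two hydrogens, the former H1 among them, and the carbonyl oxygen. In this class one molecule passes through the saddle point; its barriers here are measured from the minimum at the reactant end of the path, at B3LYP-D3(BJ)/def2-SVP, gas phase, on that level's own geometries and harmonic frequencies. The zero-point energy is the vibrational energy left at absolute zero; the saddle point's share less the starting point's is added to the electronic barrier. This step's barrier is 75.0 kcal/mol in electronic energy and 70.4 kcal/mol with zero-point energy: a correction of -4.6 kcal/mol. Over 63 counted steps of the class: a median correction of -4.3 kcal/mol, -5.5 kcal/mol to -3.4 kcal/mol for four in five; this step's correction lies inside that range. To estimate a further step of this class, take 4.3 kcal/mol off its electronic barrier and expect to be within 1.2 kcal/mol, as for at least four in five counted steps. Tried on this step: 75.0 kcal/mol with 4.3 kcal/mol taken off comes to 70.7 kcal/mol; the calculation gives 70.4 kcal/mol: 0.3 kcal/mol off, inside the margin.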